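Which groups sit on the reacting atoms as drawn? The reaction is `[BH3-:3][NH3+:9].C[C:5](CCC#N)=[O:7]>>[BH2:3][NH2:9].C[C@@H:5](CCC#N)[OH:7]`. On the left stand two molecules. One is a boron atom joined to a nitrogen atom, B3 and N9, with three hydrogens on each: H3 is one of those on B3, and H9 is one of those on N9. B3 carries the formal negative charge and N9 the formal positive charge, and neither atom bears a carbon group. The other molecule is a ketone. C5 is double-bonded to O7, and it bears a methyl group on one side and, on the other, a chain of two methylene groups that ends in a cyano group. O7 is bonded to C5 alone.

As drawn, from left to right, this step is a transfer of two hydrogens from an amine borane to a carbonyl group.

Which bonds have to change? H3-C5 forms, on the carbon that bears the methyl group and the chain. H9-O7 forms, on the oxygen of the same carbonyl group. B3-H3 breaks, and H9-N9 breaks. C5-O7 drops to a single bond. All of this belongs to the same step.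

Where does each hydrogen go? H3 starts on B3 and ends on C5. H9 starts on N9 and ends on O7. Each hydrogen therefore passes between two atoms of different molecules, and boron and nitrogen each give up one.

What stands on the right? B3 and N9 remain joined in `[BH2:3][NH2:9]`, with two hydrogens on each atom and with no formal charges drawn. The other product is the alcohol `C[C@H:5]([OH:7])CCC#N`. Its C5 bears the former H3, the methyl group, the chain and O7, and O7 bears the former H9. These are four different groups, and C5 is drawn with a defined configuration.

What stays as it was next to the reacting atoms? The methyl group on C5 keeps its place, and so does the chain with its two methylene groups. The cyano group stands at the end of that chain on both sides of the reaction, drawn the same way in the ketone and in the alcohol.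

How far a bond has come means the share that it has made of its change in Wiberg bond order between the path's two ends; energies are electronic, at B3LYP-D3(BJ)/def2-SVP, in the gas phase, counted from the complex of the two partners. The step has a barrier of 13.1 kcal/mol and a reaction energy of -11.9 kcal/mol. The saddle point in numbers: H9-O7 1.38 Å (bond order 0.28), H3-C5 1.35 Å (bond order 0.45), H9-N9 1.14 Å (bond order 0.61) and B3-H3 1.38 Å (bond order 0.48).

At the saddle point the four forming and breaking bonds have come 41% of their way on the mean; its class, 97 steps computed alike, has a median of 38%, with eight of ten from 35% to 41%: this step lies at the upper edge of that span, within a point of its end. Up to a reaction energy of -15.3 kcal/mol, their median, these steps make up the more downhill half, with saddle points at a median of 38%; the other half at 39%: within a point of each other: in this class the two halves do not part; this step is of the less downhill half. Three classes computed alike, in the order of their median reaction energies, each with that median and with the median of how far the bonds have come at its saddle points: a Diels-Alder reaction, 3,848 steps: -34.9 kcal/mol, 35%; this step's class, 97 steps: -15.3 kcal/mol, 38%; a cheletropic loss of carbon monoxide from a cyclic ketone to a diene, 333 steps: +28.4 kcal/mol, 58%. Eight of ten or more of the steps of this step's class keep within 3 points of its median; allow for as much on a next step of the class.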